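At the reactant end of the path two separate molecules face each other, and every bond is still as drawn. One is `C[CH:6]=[N+:2]=[N-:7]`, in which a methyl-bearing carbon C6 is double-bonded to the central nitrogen N2, which carries the formal positive charge, while the terminal nitrogen N7 carries the negative one. The other is `COB(OC)[C:1]#[CH:3]`, an alkyne whose inner carbon C1 holds the dimethoxyboryl group and whose outer carbon C3 holds only hydrogen. The product is `COB(OC)[C:1]1=[CH:3][C@H:6](C)[N:2]=[N:7]1`, a ring of five atoms as drawn.

Reading the two sides against each other gives the list of changes. C6-C3 forms and N7-C1 forms. C6-N2 drops to a single bond. The triple bond C3-C1 is drawn as a double bond in the product, and both formal charges are gone. The reacting atoms C1, C3, C6, N2 and N7 make up a ring of five atoms at the transition state.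

The drawing leaves several things open. Where on the path does the energy reach its top, and how high is that top? Do the carbon-carbon and the nitrogen-carbon contacts close in step, or one after the other? How many stages does the path have?

Two conventions are needed for what comes next. For the energies, the level is B3LYP-D3(BJ)/def2-SVP in the gas phase and the energies are given in electronic energy, unless something else is named; a barrier is counted from the complex of the two partners. For the bonding descriptors, charges are IAO charges and bond orders are Wiberg bond orders in the IAO basis.

The place to look on the way up is the pair of gaps across which the two molecules must join, one at the hydrogen-bearing alkyne carbon and one at the boron-bearing carbon. In the computed path, 25% into the stretch of the path in which the bonds change, the electronic energy at B3LYP-D3(BJ)/def2-SVP in the gas phase stands at 11.5 kcal/mol above the complex of the two partners; C6-C3 is 2.15 Å long (bond order 0.33), N7-C1 is 2.57 Å long (0.17). The position of the saddle point can be set beside this, for the transition state comes at 26% of the stretch of the path in which the bonds change. On its character, judged by how far the bond changes have come, the transition state is early. The height of the climb comes out as a barrier of 11.5 kcal/mol in electronic energy above the complex of the two partners at B3LYP-D3(BJ)/def2-SVP in the gas phase. A single-point refinement on the same geometry yields a barrier of 13.8 kcal/mol in electronic energy above the complex of the two partners at ωB97M-V/def2-TZVP//B3LYP-D3(BJ)/def2-SVP in the gas phase.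

Beyond the top, the matter of interest is again the two closing contacts, and with them the energy relative to the starting complex. The calculation finds that 74% into the stretch of the path in which the bonds change, the electronic energy at B3LYP-D3(BJ)/def2-SVP in the gas phase stands at 15.7 kcal/mol below the complex of the two partners; C6-C3 is 1.54 Å long (bond order 0.95), N7-C1 is 2.01 Å long (0.65).

The number of stages is settled directly: the path has a single stage. What remains is the sequence of the two ring-closing events within it, and here along the path N7-C1 lags behind C6-C3.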